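The bonds to make and break can be read off the labelled reaction `CN(C)[C:5](=[S:3])[O:1][CH2:2]/[CH:8]=[CH:4]/c1ccccc1>>CN(C)[C:5]([S:3][C@H:4](c1ccccc1)[CH:8]=[CH2:2])=[O:1]`: S3-C4 forms and O1-C2 breaks.

The step drawn here, read from left to right, is a [3,3] rearrangement of an O-allylic thiono compound to the S-allylic thiolo compound, drawn as one step.

What else has to change? In the reactant, C5 carries S3 by a double bond, O1 by a single bond and the dimethylamino group. O1 leads on to the methylene end C2, and C2 is joined to C8, which is double-bonded to C4. C4 carries the phenyl ring. The drawing therefore asks for two further changes on each side of the molecule: C5-O1 rises to a double bond and S3-C5 drops to a single bond, while C2-C8 rises to a double bond and C8-C4 drops to a single bond.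

How do the atoms lie when these changes are under way? At the transition state the reacting atoms form a ring of six atoms, in a chair. The saddle point has S3-C4 at 2.66 Å and O1-C2 at 1.95 Å at the transition state. The ends of the path hold O1-C2 at 1.44 Å at the reactant end of the path and S3-C4 at 1.86 Å at the product end of the path.

Does sulfur reach C4 while O1 keeps its hold on C2, or does O1 let go of C2 with S3 still distant? By bond order is meant the Wiberg bond order in the IAO basis, by charge the IAO charge, at B3LYP-D3(BJ)/def2-SVP. The saddle point carries a bond order of 0.25 for S3-C4 at the transition state and a bond order of 0.38 for O1-C2. S3-C4 has made 26% of its change in bond order, and O1-C2 has made 57% of its change in bond order. Along the path S3-C4 lags behind O1-C2.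

Where does charge go as O1-C2 stretches? On the oxygen side, the calculation has O1 with a charge of -0.33 e at the reactant end of the path and O1 with a charge of -0.45 e at the transition state. On the sulfur side stand S3 with a charge of -0.31 e at the reactant end of the path and S3 with a charge of -0.26 e at the transition state.

Where between the two ends does the saddle point lie? The transition state is central. The two forming and breaking bonds have made 42% of their change in bond order on average at the transition state.

Does an intermediate interrupt the way? The path has a single stage.

How high is the pass, and where does the step end? The level is ωB97M-V/def2-TZVP//B3LYP-D3(BJ)/def2-SVP in the gas phase, the energies are given in free energy (low modes after Grimme, 1 atm) and a barrier is counted from the reactant at its lowest located minimum, unless something else is named. Reaching the saddle point costs a barrier of 30.9 kcal/mol at ωB97M-V/def2-TZVP//B3LYP-D3(BJ)/def2-SVP in the gas phase, in free energy (low modes after Grimme, 1 atm), above the reactant at its lowest located minimum. The step closes with a reaction energy of -9.8 kcal/mol at ωB97M-V/def2-TZVP//B3LYP-D3(BJ)/def2-SVP in the gas phase, in free energy (low modes after Grimme, 1 atm), between the reactant and the product, each at its lowest located minimum.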